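A: The forecaster thought of a methyl shift on seeing `C/[C:4](O)=[C:3](/N)[N:8](N)[CH3:5]` beside `C[C:4](O)(/[C:3](N)=[N:8]/N)[CH3:5]`. The drawn structures give four changes. C5-N8 breaks. C5-C4 forms. C3-C4 drops to a single bond. N8-C3 rises to a double bond. The four reacting atoms make a four-membered ring at the saddle point.

B: What did the forecaster make of that ring?

A: The forecaster reasoned that a thermal shift of a saturated alkyl group over three atoms would be disfavoured by symmetry. It reasoned that the methyl group could not easily invert to offer its back lobe. The forecaster pictured an awkward four-centre arrangement, and it thought that C5 would be bound in part to both termini.

B: Did the substituents count for anything in its view?

A: The forecaster argued that the hydroxyl and amino groups would ease the shift only a little. It expected the barrier to stay above the range of ordinary pericyclic steps.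

B: And the geometry?

A: The forecaster expected C5 to sit roughly between its two partners. It reasoned that the breaking bond to nitrogen should be the shorter of the two, because it thought that nitrogen is the smaller atom and that this bond is the shorter one in the reactant. The forecaster judged that both contacts would be stretched by a like share, and it concluded that the transition state would be central.

B: Then the saddle point itself. Where is C5?

A: The calculation gives 2.46 Å for C5-C4 and 2.10 Å for C5-N8 at the transition state.

B: Lengths alone say little about bonding. What is the measure?

A: Here by bond order is meant the Wiberg bond order in the IAO basis, by charge the IAO charge, at B3LYP-D3(BJ)/def2-SVP on the data set's geometries. The methyl carbon keeps a C5-N8 bond order of 0.45 at the transition state and has a C5-C4 bond order of 0.34. The backbone shows an N8-C3 bond order of 1.41 and a C3-C4 bond order of 1.26.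

B: How far has each of the two methyl bonds changed?

A: On the two shares: C5-N8 stands at 56% of its change in bond order, and C5-C4 stands at 33% of its change in bond order. On the pair as a whole: on average the two forming and breaking bonds stand at 45% of their change in bond order. The calculation also gives a synchronicity of 0.74 at the transition state.

B: Now the energies. Under which convention?

A: For everything below, the level is B3LYP-D3/TZVP in the gas phase and the energies are given in electronic energy, unless something else is named; a barrier is counted from the reactant as the data set optimised it on its own. The RGD1 data set gives the energies, at B3LYP-D3/TZVP; ours, on the set's geometries, are the bond orders and charges, at B3LYP-D3(BJ)/def2-SVP; the set assigned the saddle point to this reaction with a trained classifier, and it reports no path followed from it at a DFT level. The calculation gives a 65.9 kcal/mol barrier in electronic energy at B3LYP-D3/TZVP in the gas phase (above the reactant as the data set optimised it on its own).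

B: And the two sides against each other?

A: The calculation gives a reaction energy in electronic energy at B3LYP-D3/TZVP in the gas phase (between the molecules of the two sides, each as the data set optimised it on its own) that comes to -25.2 kcal/mol. For the way back it gives a reverse barrier in electronic energy at B3LYP-D3/TZVP in the gas phase (above the product as the data set optimised it on its own) that comes to 91.1 kcal/mol.

B: Item by item, then. The barrier?

A: On the barrier: the blind forecast of 58.0 kcal/mol for the barrier in electronic energy at B3LYP-D3/TZVP in the gas phase (above the reactant as the data set optimised it on its own) was 7.9 kcal/mol too low.

B: The place of the transition state?

A: On that: the blind forecast that the transition state would be central holds: the transition state is central.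

B: The two distances to C5?

A: On the forming bond: the blind forecast of 2.15 Å for C5-C4 at the transition state was 0.31 Å too short. On the breaking bond: the forecast of 2.05 Å for C5-N8 was 0.05 Å too short, which counts as a hit.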